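`C[C:7]1=[N:3][C:9](C)=[C:8](N)[CH:2]1N`

Notes to self on a ring opening. The atoms that matter make a five-membered ring: C7, N3, C9, C8 and C2, in that order round, with C2 joined back to C7. In the reactant `C[C:7]1=[N:3][C:9](C)=[C:8](N)[CH:2]1N` C7 carries a methyl group and is drawn with a double bond to N3. C9 also carries a methyl group and is drawn with a double bond to C8. C8 bears an amino group, and C2 is the one saturated ring carbon, holding a hydrogen and a second amino group.

The product is `C[C-:7]=[N+:3]=[C:9](C)/[C:8](N)=[CH:2]/N`, an open chain. Reading one structure against the other: C2-C7 breaks, and that is the only bond that goes away entirely. C2-C8 rises to a double bond, C8-C9 drops to a single bond, and C9-N3 rises to a double bond. As drawn, the product puts a formal negative charge on C7 and a formal positive charge on N3, where the reactant has no formal charges at all. At the saddle point the reacting atoms form a ring of five atoms, the same five as named above.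

The thing I want to keep from this one is how the number depends on the level. The saddle point and the minima on both sides were optimised at B3LYP-D3(BJ)/def2-SVP, and the other levels are single points on those geometries. Questions to carry forward: how high is the climb for cutting C2-C7 open at the geometry's own level? What do the other three levels give for it? Where does the open chain lie against the ring at each of them?

Convention before any energy: unless something else is named, an energy here is an electronic energy at B3LYP-D3(BJ)/def2-SVP in the gas phase, and a barrier is counted from the minimum at the reactant end of the path.

For the climb, the calculation gives that the barrier in electronic energy above the minimum at the reactant end of the path in the gas phase, always with the saddle point and the minima on both sides as optimised at B3LYP-D3(BJ)/def2-SVP, comes to 46.3 kcal/mol at B3LYP-D3(BJ)/def2-SVP, 46.1 kcal/mol at B3LYP/def2-SVP, 51.9 kcal/mol at M06-2X/def2-TZVP and 53.0 kcal/mol at ωB97M-V/def2-TZVP.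

Now the open chain against the ring, in the same order of levels. At the geometry's own level the calculation gives a reaction energy of 39.6 kcal/mol in electronic energy between the minima at the two ends of the path at B3LYP-D3(BJ)/def2-SVP in the gas phase. With the dispersion term left off it gives a reaction energy of 38.2 kcal/mol in electronic energy between the minima at the two ends of the path at B3LYP/def2-SVP//B3LYP-D3(BJ)/def2-SVP in the gas phase. Next comes a reaction energy of 44.0 kcal/mol in electronic energy between the minima at the two ends of the path at M06-2X/def2-TZVP//B3LYP-D3(BJ)/def2-SVP in the gas phase. The fourth value is a reaction energy of 47.5 kcal/mol in electronic energy between the minima at the two ends of the path at ωB97M-V/def2-TZVP//B3LYP-D3(BJ)/def2-SVP in the gas phase.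

Then the shifts of the barrier against the geometry's own level, again level by level. By the calculation, going from B3LYP-D3(BJ)/def2-SVP to B3LYP/def2-SVP//B3LYP-D3(BJ)/def2-SVP, in electronic energy in the gas phase, moves the barrier, counted from the minimum at the reactant end of the path, by 0.3 kcal/mol, which counts as about the same. For the next one, going from B3LYP-D3(BJ)/def2-SVP to M06-2X/def2-TZVP//B3LYP-D3(BJ)/def2-SVP, in electronic energy in the gas phase, raises the barrier, counted from the minimum at the reactant end of the path, by 5.6 kcal/mol. And for the fourth, going from B3LYP-D3(BJ)/def2-SVP to ωB97M-V/def2-TZVP//B3LYP-D3(BJ)/def2-SVP, in electronic energy in the gas phase, raises the barrier, counted from the minimum at the reactant end of the path, by 6.7 kcal/mol.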